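`C/[N:3]=[N+:5](\C)[N-:8]c1c(F)c(F)c(F)c(F)c1F.Cl[C:9]#[CH:1]>>C[N:3]1[N:5](C)[N:8](c2c(F)c(F)c(F)c(F)c2F)[CH:1]=[C:9]1Cl`

`C/[N:3]=[N+:5](\C)[N-:8]c1ccccc1.Cl[C:9]#[CH:1]>>C[N:3]1[N:5](C)[N:8](c2ccccc2)[CH:1]=[C:9]1Cl`

Taken from left to right as drawn, the one reaction is a 1,3-dipolar cycloaddition of an azimine to an alkyne and so is the other.

Both reactions share one alkyne and one chain of three nitrogen atoms. On the left-hand side of each stand two molecules: the azimine, with its chain N3, N5, N8, and the alkyne, whose triple bond C9-C1 carries chlorine on C9 and hydrogen on C1. In the azimine, a double bond joins N3 and N5, and a methyl group stands on each of the two; N5 carries a formal positive charge and N8 a formal negative one. The right-hand side of each reaction holds one neutral molecule, a five-membered ring of N3, N5, N8, C1 and C9. Two bonds form in both reactions: N3-C9 and N8-C1. N3-N5 drops to a single bond, and C9-C1, triple on the left-hand side, is double on the right-hand side; no connection between two atoms is gone.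

The changed group is the aryl ring on N8: a pentafluorophenyl group in the pentafluorophenyl member, a phenyl group in the phenyl member. On the left-hand side it stands on the negatively charged end of the chain, and on the right-hand side on the ring nitrogen between N5 and C1. Either way, it stands directly on an atom whose bonds change. The ring carbon bound to N8 holds no fluorine; the five fluorine atoms of the pentafluorophenyl member stand further off, on the other five ring carbons, where the phenyl member has hydrogen atoms.

A reaction energy is, for both members, the difference between the separate, relaxed molecules of the two sides, left-hand side subtracted from right-hand side; a difference of 1.0 kcal/mol or less is too close to call; above that, the lower reaction energy is the more negative or less positive one; the same structures, optimised at B3LYP-D3(BJ)/def2-SVP, are used for both kinds of energy, and the harmonic frequencies come from that level; neither the level nor the medium changes: each number is a reaction energy at B3LYP-D3(BJ)/def2-SVP in the gas phase; the conditions behind a free energy are an ideal gas at 1 atm for each molecule, and 298.15 K; where two molecules become one, the free motion of two is traded for vibration in one, and the entropy so lost puts the reaction energy in free energy above the electronic one.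

Taken in electronic energy, the reaction energy is -59.1 kcal/mol in the pentafluorophenyl member's case and -61.5 kcal/mol in the phenyl member's; the two differ by 2.4 kcal/mol, with the phenyl member the lower.

The reaction energies in free energy are -44.1 kcal/mol (the pentafluorophenyl member) and -46.2 kcal/mol (the phenyl member); the phenyl member's reaction energy is the lower of the two, by 2.1 kcal/mol.

The phenyl member's reaction energy less the pentafluorophenyl member's equals the energy of an exchange on paper, in which the phenyl member's reaction runs forwards and the pentafluorophenyl member's backwards.

The pentafluorophenyl member's reaction energy shifts by +15.0 kcal/mol between electronic energy and free energy; the phenyl member's shifts by +15.3 kcal/mol: the difference goes from -2.4 kcal/mol to -2.1 kcal/mol, a change of 0.3 kcal/mol.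

From 377 reactions of this class 570 pairs were formed and counted: one reaction energy shifts by 17.1 kcal/mol and a pair's difference by 0.7 kcal/mol (median sizes); in eight pairs out of ten the difference changes by 1.3 kcal/mol at most; a lower member is named in electronic energy in 447 pairs; in free energy that member stays lower in 418, gives way in 1, and the call is too close in 28; that count includes this pair.

If the pair is a new one of this class, the difference in electronic energy is kept as the estimate in free energy, with 1.3 kcal/mol either way covering eight cases out of ten; the ranking is kept in 418 of 447 ranked pairs; for a single reaction energy the median shift is 17.1 kcal/mol, two times the difference's 0.7 kcal/mol or more; the counts compare one setting with the other and give no verdict on the harmonic treatment.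

Carried over unchanged, this pair's difference would be off by 0.3 kcal/mol, within the 1.3 kcal/mol allowed; and the phenyl member keeps the lower reaction energy from electronic energy to free energy.

How often such an estimate holds was counted on some computed cases of the class; for further cases it may hold less often.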